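`CO[C:4](=[CH2:7])[CH2:9][O:3][C:6]#[N:5]>>CO[C:4]([CH2:7][N:5]=[C:6]=[O:3])=[CH2:9]`

`COC(=O)O[C:4](=[CH2:7])[CH2:9][O:3][C:6]#[N:5]>>COC(=O)O[C:4]([CH2:7][N:5]=[C:6]=[O:3])=[CH2:9]`

The two reactions drawn here belong to one class: read from left to right, each is a [3,3]-sigmatropic rearrangement of an allylic cyanate or thiocyanate to an isocyanate or isothiocyanate.

The methoxy member and the methoxycarbonyloxy member share one reacting chain: a cyanate group, with O3 bonded to C6 and C6 triply bonded to N5, is attached to the methylene carbon C9; C9 is bonded to C4, and C4 is joined by a double bond to the terminal methylene carbon C7. In both reactions the new bond N5-C7 forms and O3-C9 breaks, and at the transition state the reacting atoms form a ring of six atoms. In the same step, C6-O3 rises to a double bond, N5-C6 drops to a double bond, C9-C4 rises to a double bond and C4-C7 drops to a single bond. The one group that differs stands on C4: a methoxy group in the methoxy member and a methoxycarbonyloxy group in the methoxycarbonyloxy member, each attached through oxygen. C4 is the site of neither the bond that forms nor the bond that breaks; it stands next to C7 and next to C9, the carbons that do. Each product is an allylic isocyanate, with the isocyanate group on C7, a terminal methylene at C9 and the group still in place on C4.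

For either member a barrier is the height above the reactant at its lowest located minimum; which barrier is the lower is said only for gaps over 1.0 kcal/mol; all barriers here come from one level, B3LYP-D3(BJ)/def2-SVP, in the gas phase; each structure is optimised at B3LYP-D3(BJ)/def2-SVP, and the harmonic frequencies are computed on it at the same level; a free energy here means 298.15 K and an ideal gas at 1 atm for every molecule.

In electronic energy one finds a barrier of 19.0 kcal/mol for the methoxy member and of 18.9 kcal/mol for the methoxycarbonyloxy member; with 0.1 kcal/mol between the two, the barriers are too close to call.

The methoxy member's barrier stands at 18.7 kcal/mol and the methoxycarbonyloxy member's at 17.2 kcal/mol in free energy, a gap of 1.5 kcal/mol with the methoxycarbonyloxy member as the lower.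

From electronic energy to free energy the methoxy member's barrier moves by -0.3 kcal/mol and the methoxycarbonyloxy member's by -1.7 kcal/mol: the gap (the methoxycarbonyloxy member's barrier less the methoxy member's) goes from -0.1 kcal/mol to -1.5 kcal/mol and so moves by 1.4 kcal/mol.

Over 206 counted pairs, made of 148 reactions of this class, a single barrier moves by a median of 0.6 kcal/mol, the gap of a pair by a median of 0.4 kcal/mol, signs left aside; eight of ten gaps stay within 1.1 kcal/mol; among the 141 pairs with a called gap in electronic energy the order is the same in free energy for 125, the other way round for none and too close to call for 16; this pair is one of those counted.

If a further pair of this class is in question, the gap in free energy is estimated as the gap in electronic energy, plus or minus 1.1 kcal/mol in eight cases of ten; against a gap's 0.4 kcal/mol, a barrier's own median move is 0.6 kcal/mol: more, but not twice as much; these numbers leave aside how near the harmonic treatment comes to the truth.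

For this pair the gap's move is 1.4 kcal/mol: beyond the 1.1 kcal/mol that covers eight cases of ten; and an order that cannot be called in electronic energy is called in free energy: the lower barrier is the methoxycarbonyloxy member's.

How often such an estimate holds was counted on some computed cases of the class; for further cases it may hold less often.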